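Read from the drawing, `[H]/N=[C:1](\[NH:4][C:3](=C)N)[N:8](C)C>>[H]/N=[C:1](\[NH-:4])[N+:8](C)(C)[C:3](=C)N` puts three nitrogens on one carbon, C1: an imino group bearing hydrogen, the secondary nitrogen N4 and the tertiary nitrogen N8, which carries two methyl groups. This step is classed by the bonds that change in it: a carbon-nitrogen bond forms and a carbon-nitrogen bond breaks; the other members are steps that start from one molecule, taken from two public data sets and computed anew, that share this pattern. Of a structure only the changing bonds, and which of them have an atom in common, decide on membership; 9 non-hydrogen atoms is the largest member's size. The reactant is a neutral guanidine in which N4 links C1 to C3. C3 is the inner carbon of a vinyl unit: it bears a terminal methylene group through a double bond, and an amino group. N4 carries one hydrogen. N8 carries none, and its three bonds run to C1 and to the two methyl carbons. Along the chain of the reactant, N8 stands three bonds from C3, through C1 and N4. In one step, the bond N8-C3 forms and the bond N4-C3 breaks. C1, N4, C3 and N8 are the reacting atoms, and at the saddle point they form a ring of four atoms. The product is one molecule with two opposite formal charges: N8, with its new bond to C3, has four bonds and bears the positive charge, and N4, left with C1 and one hydrogen, bears the negative charge. Measured from the minimum at the reactant end of the path, the two barriers share one level, B3LYP-D3(BJ)/def2-SVP in the gas phase, which also gave geometries and harmonic frequencies; in this class one molecule passes through the saddle point. To the electronic barrier is added the change in zero-point energy, the energy that a molecule's vibrations keep even at absolute zero. -2.2 kcal/mol: that is the correction of this step, whose barrier is 62.9 kcal/mol in electronic energy and 60.7 kcal/mol with zero-point energy. 49 steps of the class are counted: their median correction is -2.2 kcal/mol, and four of five run from -3.1 kcal/mol to -1.4 kcal/mol; this step's correction lies inside that range. Taking 2.2 kcal/mol off the electronic barrier of each of these steps gave the one with zero-point energy to within 0.9 kcal/mol in at least four cases in five: the margin to keep. For this step the median correction gives 60.7 kcal/mol, the computed barrier 60.7 kcal/mol: a gap of 0.0 kcal/mol, inside the margin.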